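In `COC[C:6](C(C)C)=[O+:4][BH3-:9]>>COC[C@@H:6](C(C)C)[O:4][BH2:9]`, H9-C6 forms. B9-H9 breaks. As drawn, from left to right, this step is a hydride shift from boron to carbon in the Lewis adduct of a borane and a carbonyl compound. The reactant `[BH3-:9][O+:4]=[C:6](COC)C(C)C` is an overall neutral molecule with two formal charges, a positive one on O4 and a negative one on B9. Boron atom B9 carries three hydrogens, H9 among them, and has O4 as its fourth neighbour. O4 is joined to B9 by a bond drawn single and to C6 by a double bond. C6 is the carbonyl carbon and has three neighbours, none of them hydrogen: O4, the central carbon of an isopropyl group and the methylene carbon of a methoxymethyl group. The ether oxygen of that second group is unlabelled, and no bond of either group changes in this step. The molecule contains no ring. B9 and C6 are both bonded to O4 and are not bonded to each other, so H9 passes between two atoms that share a neighbour. In the product `[BH2:9][O:4][C@@H:6](COC)C(C)C`, the new H9-C6 bond gives C6 four different substituents: hydrogen, oxygen and the two carbon groups. It is drawn as one configuration at that centre. C6-O4 drops to a single bond, B9 bears two hydrogens and has three neighbours, and the formal charges are gone. B9-O4 is drawn as a single bond on both sides of the reaction.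

Both barriers are electronic energies in the gas phase, counted from the reactant at its lowest located minimum, on geometries from B3LYP-D3(BJ)/def2-SVP. This step's barrier is 19.1 kcal/mol at B3LYP/def2-SVP and 17.2 kcal/mol at B3LYP-D3(BJ)/def2-SVP: it moves by -1.9 kcal/mol. Its class, 30 steps computed alike, has a median of -1.0 kcal/mol for that change, with eight of ten from -1.8 kcal/mol to -0.7 kcal/mol: this step lies under the lower end of that span. The barrier at B3LYP/def2-SVP with the class's median added came within 0.8 kcal/mol of the barrier at B3LYP-D3(BJ)/def2-SVP in eight of ten or more of these steps: allow for as much on a next step of the class. This step's own sum, 18.1 kcal/mol, misses its barrier at B3LYP-D3(BJ)/def2-SVP by 0.9 kcal/mol: more than the allowance.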